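Which bonds have to be made and broken to turn the two molecules of `N#C[c:9]1[cH:7][cH:4]o[cH:3]1.O=[N+]([O-])[CH:8]=[CH2:2]>>N#C[C:9]1=[CH:7][C@H:4]2O[C@@H:3]1[CH2:2][C@H:8]2[N+](=O)[O-]` into the one product, and what sits at the reacting atoms?

The step drawn here, read from left to right, is a Diels-Alder reaction.

C4-C8 and C3-C2 are the two bonds to be made, and both are new on the product side. No bond breaks. On the left stand two molecules: `N#C[c:9]1[cH:7][cH:4]o[cH:3]1`, a furan ring with a cyano group on C9, and `[CH2:2]=[CH:8][N+](=O)[O-]`, nitroethene, whose C8 carries the nitro group and whose C2 is a methylene end. On the right stands one molecule, `N#C[C:9]1=[CH:7][C@H:4]2O[C@@H:3]1[CH2:2][C@H:8]2[N+](=O)[O-]`, a bridged bicycle. C8-C2 drops to a single bond. C4-C7 and C9-C3 each drop to a single bond as well, and C7-C9 rises to a double bond, with the cyano group on its C9 end. C3 is the ring carbon next to the cyano-bearing C9, and it takes the methylene end C2. C4, across the ring oxygen from C3, takes the nitro-bearing C8. A six-membered carbon ring closes through C3, C9, C7, C4, C8 and C2, and the oxygen spans C3 and C4 as a bridge. C3, C4 and C8 each carry one hydrogen in the product, and all three are drawn as stereocentres.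

Both reaction energies are taken between the separate, relaxed molecules of the two sides, the reactant side's energy being taken off the product side's; in this class two molecules become one; a single level serves throughout, B3LYP-D3(BJ)/def2-SVP in the gas phase, for geometries and harmonic frequencies too. This step's reaction energy is -12.3 kcal/mol in electronic energy and -8.2 kcal/mol with zero-point energy: a correction of +4.1 kcal/mol. Zero-point energy is what vibrations hold even at absolute zero; two molecules end as one, so free motion has turned into further vibrations, and the product side holds more zero-point energy. Across all classes, over 22,029 computed steps in which two molecules become one (none larger than 28 non-hydrogen atoms), the correction has a median of +4.5 kcal/mol, and four in five lie between +3.4 kcal/mol and +5.6 kcal/mol; so a step of no known class is estimated by its electronic reaction energy plus 4.5 kcal/mol, with 1.1 kcal/mol as the margin. That margin comes from the classes counted, most of them cycloadditions, and holds less often outside them. The 4,083 steps counted for this class have their median correction at +5.1 kcal/mol, and four in five of the corrections lie between +3.6 kcal/mol and +5.6 kcal/mol; the step told here stands inside that range. With the class known, add 5.1 kcal/mol to a further step's electronic reaction energy to get the one with zero-point energy, with a margin of 1.5 kcal/mol, that range's farthest reach from its median; the two margins come from how far the corrections scatter; the error of the level itself is in neither. Worked on this step, the rule by the count of molecules gives -7.8 kcal/mol; computed: -8.2 kcal/mol; 0.4 kcal/mol apart, inside the count's margin of 1.1 kcal/mol. By the class's median, -12.3 kcal/mol plus 5.1 kcal/mol, the estimate for this step is -7.2 kcal/mol: a gap of 1.0 kcal/mol to the computed -8.2 kcal/mol, inside the class's margin of 1.5 kcal/mol; on this step the rule by the count of molecules is the closer of the two.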